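In `C[c:7]1[cH:6][cH:1]c(=O)o[cH:5]1` the ring oxygen is bonded to C5, the carbonyl carbon to C1, and a methyl group to C7, next to C5. The alkyne `FC(F)(F)[C:2]#[CH:4]` carries a trifluoromethyl group on C2 and a hydrogen on C4. The alkyne `CC(C)(C)[C:2]#[CH:4]` has a tert-butyl group on C2 and a hydrogen on C4. The trifluoromethyl member runs as `C[c:7]1[cH:6][cH:1]c(=O)o[cH:5]1.FC(F)(F)[C:2]#[CH:4]>>C[C:7]1=[CH:6][C@@H:1]2C(=O)O[C@H:5]1[CH:4]=[C:2]2C(F)(F)F`. In both members C1-C2 and C5-C4 form. The one change stands directly on C2, an atom that gains a bond.

The forecaster mistakenly reasoned that the ring oxygen would make C5 the electron-rich end of the diene, though that end is really C1. It reasoned, also mistakenly, that the carbonyl would leave C1 as the electron-poor end, which is really C5. A trifluoromethyl group on C2 should make C4 the more electrophilic alkyne carbon. From its reversed picture of the diene, the forecaster expected C5-C4 to pair the best-matched carbons in that member. The forecaster expected no such activation from the tert-butyl group. The forming C1-C2 bond would also have to pass near the three methyls of that group. The forecaster concluded that both effects would push the same way and that the trifluoromethyl alkyne would have the lower barrier by a clear gap.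

Unless something else is named, an energy here is an electronic energy at ωB97M-V/def2-TZVP on geometries from B3LYP-D3(BJ)/def2-SVP in the gas phase, and a barrier is counted from the separated molecules. The blind forecast that the trifluoromethyl member would have the lower barrier holds: the barrier in electronic energy above the separated molecules at ωB97M-V/def2-TZVP//B3LYP-D3(BJ)/def2-SVP in the gas phase for the trifluoromethyl member, 19.7 kcal/mol, is lower than that for the tert-butyl member, 23.2 kcal/mol. On the size of the gap, the blind forecast of 4.0 kcal/mol for the gap by which the trifluoromethyl member would lie below the other, both barriers taken in electronic energy above the separated molecules at ωB97M-V/def2-TZVP//B3LYP-D3(BJ)/def2-SVP in the gas phase, came out 0.5 kcal/mol too large, which counts as a hit. In the calculation, the barrier in electronic energy above the separated molecules at ωB97M-V/def2-TZVP//B3LYP-D3(BJ)/def2-SVP in the gas phase of the tert-butyl member lies 3.5 kcal/mol above that of the trifluoromethyl member. Beside it stands a second pair of barriers: the barrier in electronic energy above the separated molecules at B3LYP-D3(BJ)/def2-SVP in the gas phase for the trifluoromethyl member, 15.5 kcal/mol, is lower than that for the tert-butyl member, 18.5 kcal/mol.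

The varied group stands on C2. The bond to look at next is C1-C2. C1-C2 at the transition state of the trifluoromethyl member, 2.29 Å, is shorter than that bond at the transition state of the tert-butyl member, 2.48 Å. At the other end of the alkyne, C5-C4 at the transition state of the tert-butyl member, 2.09 Å, is shorter than that bond at the transition state of the trifluoromethyl member, 2.22 Å. Within each member, C1-C2 at the transition state of the trifluoromethyl member, 2.29 Å, is longer than C5-C4, 2.22 Å, and C1-C2 at the transition state of the tert-butyl member, 2.48 Å, is longer than C5-C4, 2.09 Å. Bond orders are Wiberg bond orders in the IAO basis, at B3LYP-D3(BJ)/def2-SVP. On that scale, the mean share of their change in bond order that the two forming bonds have made at the transition state of the trifluoromethyl member, 31%, and that at the transition state of the tert-butyl member, 32%, are about the same. For how evenly the two bonds change, the synchronicity at the transition state of the trifluoromethyl member, 0.93, is larger than that at the transition state of the tert-butyl member, 0.78. Along the path, the transition state is early in both members.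

The step ends at `CC1=C[C@@H]2C(=O)O[C@H]1C=C2C(F)(F)F` and `CC1=C[C@H]2C(=O)O[C@@H]1C=C2C(C)(C)C`, respectively. For the step as a whole, the reaction energy in electronic energy between the separate, relaxed molecules of the two sides at ωB97M-V/def2-TZVP//B3LYP-D3(BJ)/def2-SVP in the gas phase for the trifluoromethyl member, -47.7 kcal/mol, is lower than that for the tert-butyl member, -41.5 kcal/mol.

Does the C5-C4 distance at the transition state go along with the barrier here? In this pair the lower barrier in electronic energy above the separated molecules at ωB97M-V/def2-TZVP//B3LYP-D3(BJ)/def2-SVP in the gas phase goes with the longer C5-C4 distance at the transition state.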